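For `[H]/N=C(/N)[CH2:2][C:3]([OH:5])=[CH2:8]>>[H]/N=C(/N)[CH2:2][CH2:8]/[C-:3]=[O+:5]/[H]`, C2-C8 forms and C2-C3 breaks. A carbon-carbon bond forms, a carbon-carbon bond breaks, a carbon-oxygen single bond becomes a double bond and a carbon-carbon double bond becomes a single bond: this pattern the step shares with the other members of its class, steps that start from one molecule, all from a public data set, all recomputed alike. In the steps of one class the same bonds change and the same ones share an atom; the members have at most 10 non-hydrogen atoms.

The reactant is an open-chain enol with an amidine group at the far end of its chain. C3 is the enol carbon: it carries the hydroxyl group through O5, the double bond to C8 and the single bond to C2. C8 is a terminal methylene with two hydrogens. C2 is a methylene too, sitting between C3 and the amidine carbon, and that carbon bears an imine nitrogen with its hydrogen and an amino nitrogen. The unit that moves is C2 with the amidine on it: it leaves C3 and ends up on C8, the neighbouring carbon. At the saddle point C2, C3 and C8 form a three-membered ring, and O5 lies outside it. In the product C2 and C8 are both methylenes, joined by the new bond. C3 now sits at the chain end with two neighbours, C8 and O5, and is drawn with a formal negative charge. O5 is double-bonded to C3 and bears a hydrogen and a formal positive charge.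

Barriers from the minimum at the reactant end of the path, in electronic energy, in the gas phase, on geometries optimised at B3LYP-D3(BJ)/def2-SVP. 80.9 kcal/mol at M06-2X/def2-TZVP, 80.0 kcal/mol at ωB97M-V/def2-TZVP: this step's barrier moves by -0.9 kcal/mol between the two. For that change the class's median is -1.0 kcal/mol over 73 steps computed alike; eight of ten lie between -1.7 kcal/mol and 0.0 kcal/mol; this step lies inside that span. Take the barrier at M06-2X/def2-TZVP of a next step computed alike and add the median of its class; the barrier at ωB97M-V/def2-TZVP should lie within 1.0 kcal/mol of that: of the steps counted, eight of ten or more bear that out. Taken as it is, this step's barrier at M06-2X/def2-TZVP misses the one at ωB97M-V/def2-TZVP by 0.9 kcal/mol; the sum with the median, 79.9 kcal/mol, is 0.1 kcal/mol off, within the allowance. This step belongs to the 73 steps counted.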